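`C[C:4]1=[C:5](c2ccncc2)[N:1](C)[C:7](=[O:9])[C:6]1=O`

Which groups sit on or next to the reacting atoms? N1 carries a methyl group, and C5, its neighbour in the ring, carries a pyridine ring. C7 holds the carbonyl oxygen O9, and C6 holds a carbonyl oxygen of its own, so two carbonyl groups stand side by side. C4 carries the second methyl group.

What does the drawing give on each side? The reaction as drawn is `C[C:4]1=[C:5](c2ccncc2)[N:1](C)[C:7](=[O:9])[C:6]1=O>>C[C:4](/[C:5](c1ccncc1)=[N:1]/C)=[C:6]=O.[C-:7]#[O+:9]`.

As drawn, from left to right, this step is a loss of carbon monoxide from a pyrrole-2,3-dione to an imidoylketene.

What is each molecule? The reactant `CC1=C(c2ccncc2)N(C)C(=O)C1=O` is one five-membered ring of a nitrogen and four carbons. The larger product `C/N=C(/C(C)=C=O)c1ccncc1` is an open chain with an imine unit and a ketene unit. The other product `[C-]#[O+]` is carbon monoxide, a molecule of two atoms.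

Which bonds are gone? Two bonds break, N1-C7 and C7-C6. These are the two ring bonds at C7, and with them the ring is open.

What changes between atoms that stay bonded? N1-C5 rises to a double bond, which makes C5 the imine carbon, with the pyridine ring on it, and N1 the imine nitrogen, with its methyl group. C4-C5 drops to a single bond. C6-C4 rises to a double bond, and C6 is the central carbon of the ketene unit. C7-O9, a double bond in the reactant, is drawn as a triple bond on the product side, with a formal negative charge on C7 and a formal positive charge on O9.

For both reaction energies the reactant side's energy is taken off the product side's: a difference between the separate, relaxed molecules of the two sides; throughout this class one molecule becomes two; the geometries, the harmonic frequencies and the energies all come from one level, B3LYP-D3(BJ)/def2-SVP in the gas phase. A correction of -4.6 kcal/mol leads from this step's reaction energy of 42.2 kcal/mol in electronic energy to 37.6 kcal/mol with zero-point energy. The correction is a change in zero-point energy, the energy that every vibration keeps even at absolute zero: two molecules made from one have fewer vibrations together than the one had. Whatever the class, over 8,144 computed steps in which one molecule becomes two, the largest with 24 non-hydrogen atoms, the corrections have their median at -3.8 kcal/mol; -5.0 kcal/mol to -2.4 kcal/mol holds four in five; so a step of no known class is estimated by its electronic reaction energy less 3.8 kcal/mol, with 1.4 kcal/mol as the margin. In this class by itself 226 steps are counted: a median correction of -4.8 kcal/mol, with four in five from -5.1 kcal/mol to -4.6 kcal/mol; the step told here stands at the upper end of that range. For a further step of the class: take 4.8 kcal/mol off its electronic reaction energy to obtain the one with zero-point energy; margin 0.3 kcal/mol, as far as that range reaches from the median; neither margin says how accurate a reaction energy is at this level: each measures the spread of the correction. For this step the count of molecules alone leads to 38.4 kcal/mol, the calculation to 37.6 kcal/mol: a gap of 0.8 kcal/mol, inside the count's margin of 1.4 kcal/mol. Worked with the class's median, 42.2 kcal/mol less 4.8 kcal/mol comes to 37.4 kcal/mol, 0.2 kcal/mol from the computed 37.6 kcal/mol, inside the class's margin of 0.3 kcal/mol; of the two the class's rule lands nearer. On the same geometries the more reliable ωB97M-V/def2-TZVP gives this step an electronic reaction energy of +31.7 kcal/mol.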